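Start with what the drawing tells a bench chemist. One partner, `[CH2:10]=[CH:1][O-:9]`, is a small enolate: the formal negative charge sits on O9, O9 is bonded to C1, and C1 is double-bonded to C10, a methylene end. The other partner is a five-membered ring ketone. In `CO[C:7]1=[CH:4]CC[C:6]1=[O:8]`, C6 carries the ketone oxygen O8, and its ring neighbour C7 carries the methoxy group. C7 is double-bonded to C4, a ring carbon with one hydrogen, and C4 has no bond to C6. The methoxy group therefore stands on the alkene carbon attached to the carbonyl, and C4 is the other alkene carbon.

The reaction as drawn is `[CH2:10]=[CH:1][O-:9].CO[C:7]1=[CH:4]CC[C:6]1=[O:8]>>CO[C:7]1=[C:6]([O-:8])CC[C@@H:4]1[CH2:10][CH:1]=[O:9]`. The step drawn here, read from left to right, is a Michael addition of an enolate or phenolate through carbon.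

Two carbons have to meet here: C10 of the enolate and C4 of the ring. C10-C4 is the new bond. On the enolate side, C1-O9 rises to a double bond and C10-C1 drops to a single bond, and O9 ends up as the aldehyde oxygen. On the ring side, C4-C7 drops to a single bond, C7-C6 rises to a double bond and C6-O8 drops to a single bond. The negative charge is now drawn on O8, and the methoxy group stays on C7. C4 ends up with its hydrogen and a two-carbon aldehyde arm.

To put numbers on this we turn to the calculation: what follows is electronic energy at B3LYP-D3(BJ)/ma-def2-SVP (with p functions on hydrogen) in a conductor-like polarizable continuum model of dimethyl sulfoxide wherever nothing else is named, with each barrier counted from the complex of the two partners; the geometries were optimised in that medium too. For the bonds, the charges are IAO charges and the bond orders are of Wiberg's kind, in the IAO basis.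

How close are C10 and C4, and what is the energy, at the midpoint of the stretch in which the bonds change? We can read that straight from the calculation: at 50% of the stretch of the path in which the bonds change the electronic energy at B3LYP-D3(BJ)/ma-def2-SVP (with p functions on hydrogen) in a conductor-like polarizable continuum model of dimethyl sulfoxide is 5.6 kcal/mol above the complex of the two partners, with C10-C4 at 2.29 Å (bond order 0.30).

Where does the transition state lie? The transition state lies at 55% of the stretch of the path in which the bonds change. Judged by how far the bond changes have come, the transition state is early.

How high is it? The climb comes out as a 5.7 kcal/mol barrier in electronic energy above the complex of the two partners at B3LYP-D3(BJ)/ma-def2-SVP (with p functions on hydrogen) in a conductor-like polarizable continuum model of dimethyl sulfoxide. Beside it stands an 11.8 kcal/mol barrier in electronic energy above the complex of the two partners at ωB97M-V/def2-TZVP//B3LYP-D3(BJ)/ma-def2-SVP (with p functions on hydrogen) in a conductor-like polarizable continuum model of dimethyl sulfoxide. The path runs in one stage.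

Where on the path is C10-C4 half changed? C10-C4 is half changed at 63% of the stretch of the path in which the bonds change.

Back to the pair C10 and C4, now joined in the drawing of the adduct, and what does the energy look like at the close of the stretch? For this pair, at 100% of the stretch of the path in which the bonds change the electronic energy at B3LYP-D3(BJ)/ma-def2-SVP (with p functions on hydrogen) in a conductor-like polarizable continuum model of dimethyl sulfoxide is 6.4 kcal/mol below the complex of the two partners, with C10-C4 at 1.65 Å (bond order 0.89).

At 100% of that stretch the path is not yet at its end: the energy there lies 2.7 kcal/mol above the minimum at the product end of the path. The step as a whole has a reaction energy in electronic energy between the minima at the two ends of the path at B3LYP-D3(BJ)/ma-def2-SVP (with p functions on hydrogen) in a conductor-like polarizable continuum model of dimethyl sulfoxide that comes to -9.1 kcal/mol.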